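`CC(C)(C)S(=O)(=O)[N:2]=[S@@:9](C)[CH2:5][CH:1]=[CH2:4]`

S9 sits at the centre of the reactant: it bears a methyl group, the allyl chain through its methylene carbon C5, and a double bond to N2. N2 in turn bears the tert-butylsulfonyl group, and the other end of the allyl chain is the terminal methylene carbon C4, joined by a double bond to C1. The reaction as drawn is `CC(C)(C)S(=O)(=O)[N:2]=[S@@:9](C)[CH2:5][CH:1]=[CH2:4]>>CC(C)(C)S(=O)(=O)[N:2]([CH2:4][CH:1]=[CH2:5])[S:9]C`. The step drawn here, read from left to right, is a [2,3] rearrangement of an allyl sulfilimine to an N-allyl sulfenamide. C4-N2 forms and C5-S9 breaks, while C4-C1 drops to a single bond and C1-C5 rises to a double bond. In the product, N2 carries the sulfonyl group, S9 and the allyl chain, now attached through C4, and S9 keeps its methyl group.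

From these structures one would expect S9, N2, C4, C1 and C5 to form a cyclic arrangement. The forecaster reasoned that such a shift would run in a single concerted stage with one transition state and no intermediate. The forecaster judged that a weak sulfur-nitrogen bond and a carbon-sulfur bond would be traded for a carbon-nitrogen bond and a normal sulfur-nitrogen single bond. That trade should make the step clearly exothermic, and it should push the transition state toward the reactant side, so the transition state should be early. The forecaster argued that the bond to sulfur would be the softer one to stretch, so C5-S9 should run ahead of C4-N2. The sulfonyl group on N2 should lower the nucleophilicity of nitrogen and keep the barrier from being very low, while the weak sulfur-nitrogen bond should hold it in check.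

Now the path itself, starting from the reactant end. Unless something else is named, barriers are counted from the minimum at the reactant end of the path and given in electronic energy, in the gas phase, at B3LYP-D3(BJ)/def2-SVP. The charges are IAO charges and the bond orders are of Wiberg's kind, in the IAO basis. Where does the transition state lie? The transition state lies at 37% of the stretch of the path in which the bonds change. For C4, N2, C5 and S9, once 37% of the stretch of the path in which the bonds change lies behind, the electronic energy at B3LYP-D3(BJ)/def2-SVP in the gas phase has come to 9.2 kcal/mol above the minimum at the reactant end of the path; C4-N2 measures 2.38 Å (bond order 0.24), C5-S9 measures 2.34 Å (0.45). The climb comes out as an 18.3 kcal/mol barrier at ωB97M-V/def2-TZVP//B3LYP-D3(BJ)/def2-SVP in the gas phase, in electronic energy, above the minimum at the reactant end of the path. The path's own figure is a 9.2 kcal/mol barrier at B3LYP-D3(BJ)/def2-SVP in the gas phase, in electronic energy, above the minimum at the reactant end of the path. The blind forecast of 21.0 kcal/mol for the barrier in electronic energy above the minimum at the reactant end of the path at B3LYP-D3(BJ)/def2-SVP in the gas phase was 11.8 kcal/mol too high. The blind forecast that the transition state would be early holds: judged by how far the bond changes have come at the transition state, 34% on average (under 40% early, over 60% late), the transition state is early; the per cent of the stretch says where it lies on the way, which is another measure. Do C5-S9 and C4-N2 change together or one after the other? The blind forecast that C5-S9 would change before C4-N2 along the path holds: along the path C5-S9 changes before C4-N2. Taking the two bonds one at a time, C5-S9 reaches half of its change at 42% of the stretch of the path in which the bonds change, while C4-N2 reaches half of its change at 61% of that stretch. On the shape of the path, the blind forecast that the path would run in one stage holds: the path has a single stage. Then, for C4-N2 and C5-S9, once 99% of the stretch of the path in which the bonds change lies behind, the electronic energy at B3LYP-D3(BJ)/def2-SVP in the gas phase has come to 14.0 kcal/mol below the minimum at the reactant end of the path; C4-N2 measures 1.55 Å (bond order 0.90), C5-S9 measures 2.86 Å (0.04). The path goes on beyond the point at 99% of that stretch: the energy there is still 14.6 kcal/mol above the minimum at the product end of the path. The step comes with a -28.6 kcal/mol reaction energy at B3LYP-D3(BJ)/def2-SVP in the gas phase, in electronic energy, between the minima at the two ends of the path. The def2-SVP basis is too small for the bonds of oxidised sulfur. With the geometries unchanged, a better level, ωB97M-V/def2-TZVP, gives this step a reaction energy of -20.8 kcal/mol.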